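I start with the drawing. `CC(C)(c1cccc(C(F)(F)F)c1)[C:6]#[CH:3].Cl[B:5](Cl)[Cl:1]>>CC(C)(c1cccc(C(F)(F)F)c1)/[C:6](=[CH:3]/[Cl:1])[B:5](Cl)Cl` C3 is the alkyne end and carries one hydrogen. C6 is the inner alkyne carbon. It is bonded to a carbon with two methyl groups and an aryl ring, and that ring bears a trifluoromethyl group. B5 carries three chlorines, and Cl1 is one of them.

The step drawn here, read from left to right, is a haloboration of an alkyne, boron and the halogen adding to one side over four centres.

Now the bonds, read straight off the two sides. C6-B5 forms. C3-Cl1 forms. B5-Cl1 breaks. Two bonds form and one breaks. C6-C3 is drawn triple on the left and double on the right. In the product, B5 keeps two chlorines, and C3 still has its hydrogen.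

The saddle point and the minima on both sides were optimised at B3LYP-D3(BJ)/def2-SVP in gas phase. Every other level here is a single point on those geometries. So I have three questions. How high is the barrier at the geometry's own level? What does each other level give for this saddle point? How far does each one stand from the geometry's own level?

One convention comes before any energy: unless the sentence names something else, read every energy as electronic energy at B3LYP-D3(BJ)/def2-SVP in the gas phase and every barrier as measured from the separated molecules.

I begin at home. The calculation gives this step a barrier of 13.9 kcal/mol at B3LYP-D3(BJ)/def2-SVP in the gas phase, in electronic energy, above the separated molecules. Now the single points. The next level brings a barrier of 25.3 kcal/mol at B3LYP/6-31G(d)//B3LYP-D3(BJ)/def2-SVP in the gas phase, in electronic energy, above the separated molecules. On the basis set of the geometry, I get a barrier of 16.8 kcal/mol at ωB97X-D/def2-SVP//B3LYP-D3(BJ)/def2-SVP in the gas phase, in electronic energy, above the separated molecules. Two levels share another basis set. One of them assigns a barrier of 15.7 kcal/mol at PBE0-D3(BJ)/def2-TZVP//B3LYP-D3(BJ)/def2-SVP in the gas phase, in electronic energy, above the separated molecules. The other assigns a barrier of 21.5 kcal/mol at M06-2X/def2-TZVP//B3LYP-D3(BJ)/def2-SVP in the gas phase, in electronic energy, above the separated molecules.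

I turn to the two ends of the step and keep the same order. The geometry's own level has a reaction energy of -20.2 kcal/mol at B3LYP-D3(BJ)/def2-SVP in the gas phase, in electronic energy, between the separate, relaxed molecules of the two sides. Next stands a reaction energy of -10.1 kcal/mol at B3LYP/6-31G(d)//B3LYP-D3(BJ)/def2-SVP in the gas phase, in electronic energy, between the separate, relaxed molecules of the two sides. Then I note a reaction energy of -19.5 kcal/mol at ωB97X-D/def2-SVP//B3LYP-D3(BJ)/def2-SVP in the gas phase, in electronic energy, between the separate, relaxed molecules of the two sides. The pair on the shared basis set has a reaction energy of -19.8 kcal/mol at PBE0-D3(BJ)/def2-TZVP//B3LYP-D3(BJ)/def2-SVP in the gas phase, in electronic energy, between the separate, relaxed molecules of the two sides, and then a reaction energy of -13.8 kcal/mol at M06-2X/def2-TZVP//B3LYP-D3(BJ)/def2-SVP in the gas phase, in electronic energy, between the separate, relaxed molecules of the two sides.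

Now the third question, level by level, back at the barrier. Going from B3LYP-D3(BJ)/def2-SVP to B3LYP/6-31G(d)//B3LYP-D3(BJ)/def2-SVP, in electronic energy in the gas phase, raises the barrier, counted from the separated molecules, by 11.4 kcal/mol. Next, going from B3LYP-D3(BJ)/def2-SVP to ωB97X-D/def2-SVP//B3LYP-D3(BJ)/def2-SVP, in electronic energy in the gas phase, raises the barrier, counted from the separated molecules, by 2.9 kcal/mol. Then, going from B3LYP-D3(BJ)/def2-SVP to PBE0-D3(BJ)/def2-TZVP//B3LYP-D3(BJ)/def2-SVP, in electronic energy in the gas phase, raises the barrier, counted from the separated molecules, by 1.8 kcal/mol. Finally, going from B3LYP-D3(BJ)/def2-SVP to M06-2X/def2-TZVP//B3LYP-D3(BJ)/def2-SVP, in electronic energy in the gas phase, raises the barrier, counted from the separated molecules, by 7.6 kcal/mol.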